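Two bonds have to be broken in `C[C:7]1=[CH:5][CH2:6][S:9](=O)(=O)[CH2:2][CH:1]=[C:10]1c1cccc(F)c1>>C/[C:7]([CH:5]=[CH2:6])=[C:10](\c1cccc(F)c1)[CH:1]=[CH2:2].O=[S:9]=O`: C6-S9 and C2-S9; no pair of atoms that stood apart becomes bonded. As drawn, from left to right, this step is a cheletropic loss of sulfur dioxide from a 2,7-dihydrothiepine 1,1-dioxide to a hexa-1,3,5-triene whose middle double bond is cis along the chain. In the triene that forms, the chain runs cis through the middle double bond, so the two other groups on that bond, one of them a methyl group, stand cis to each other; whether the bond is labelled E or Z depends only on the priority ranks of its groups. The reactant is a seven-membered ring of six carbon atoms and S9. S9 carries two oxygen atoms as a sulfonyl group and is bonded to two methylene carbons, C6 and C2. C6 is bonded to C5, a carbon bearing one hydrogen, and C5 shares a double bond with C7, which bears the methyl group. C2 is bonded to C1, which also bears one hydrogen, and C1 shares the second ring double bond with C10. C10 bears the fluorophenyl group, whose fluorine stands meta to the bond to C10. C7-C10 is a single bond between the two alkene units of the ring. With C6-S9 and C2-S9 broken, S9 departs with its two oxygen atoms as sulfur dioxide, a separate molecule. C6-C5, C7-C10 and C1-C2 each rise to a double bond, while C5-C7 and C10-C1 each drop to a single bond. The organic product is an open chain of six carbon atoms, with C6 and C2 as its methylene ends and C7-C10 as its middle double bond. In this class one molecule passes through the saddle point; its barriers here are measured from the reactant at its lowest located minimum, at B3LYP-D3(BJ)/def2-SVP, gas phase, on that level's own geometries and harmonic frequencies. A barrier with zero-point energy is the electronic barrier plus the change in the energy that vibrations retain at absolute zero. This step's barrier goes from 23.1 kcal/mol in electronic energy to 20.1 kcal/mol with zero-point energy: by -3.0 kcal/mol. The class is counted over 109 steps: their median correction is -2.7 kcal/mol, and four in five of them fall between -3.0 kcal/mol and -2.5 kcal/mol; the step told here lies at the lower end of that range. The rule to carry over: electronic barrier less 2.7 kcal/mol gives the barrier with zero-point energy, within 0.3 kcal/mol for at least four in five counted steps. For this step the median correction gives 20.4 kcal/mol, the computed barrier 20.1 kcal/mol: a gap of 0.3 kcal/mol, inside the margin. On the same geometries the more reliable ωB97M-V/def2-TZVP gives this step an electronic barrier of 40.0 kcal/mol.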